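In `[F:9][C:1][F:3].c1ccc([C:2]#[C:5]c2ccoc2)cc1>>c1ccc([C:2]2=[C:5](c3ccoc3)[C@:1]2([F:9])[F:3])cc1`, the bonds that have to be made are C1-C2 and C1-C5, and no bond has to be broken. The step drawn here, read from left to right, is an addition of a singlet carbene to an alkyne (a cyclopropene forms).

The case rests on two partners, and each can be read from its drawn structure. One is difluorocarbene, `[F:9][C:1][F:3]`: a single carbon, C1, carrying the fluorines F9 and F3. As drawn, C1 has two bonds, both of them to fluorine, and it bears no hydrogen and no formal charge. The other partner, `c1ccc([C:2]#[C:5]c2ccoc2)cc1`, is an alkyne whose triple bond joins C2 and C5. C2 bears a phenyl group and C5 bears a furan ring. The furan is attached to C5 through a ring carbon that is not bonded to the ring oxygen. Neither C2 nor C5 carries a hydrogen, and the two ends of the triple bond therefore bear different rings.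

The account of the step can now be given atom by atom. C1-C2 forms and C1-C5 forms in the same step, and C1 is the one atom that enters both new bonds. Each of these bonds runs from C1 to an alkyne carbon that bears a ring. C2-C5 is drawn as a triple bond in the alkyne and as a double bond in the product. F9 and F3 stay on C1, and F9-C1 and C1-F3 are drawn as single bonds on both sides of the arrow. C1 ends with four bonds, to F9, F3, C2 and C5. C2 keeps its phenyl group and C5 keeps its furan ring, and both rings are then attached directly to the C2-C5 double bond. No bond of the phenyl group or of the furan ring stands among the bonds that change.

The product is `c1ccc([C:2]2=[C:5](c3ccoc3)[C@:1]2([F:9])[F:3])cc1`. It holds a three-membered ring. The members of that ring are C1, C2 and C5, with the two fluorines on C1.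

A bond's progress is the share made of its change in Wiberg bond order from end to end of the path; the energies, electronic, in the gas phase, at B3LYP-D3(BJ)/def2-SVP, count from the complex of the two partners. This step's barrier is 5.7 kcal/mol and its reaction energy -52.6 kcal/mol. At the saddle point C1-C2 measures 2.09 Å (bond order 0.33) and C1-C5 measures 2.54 Å (bond order 0.22). There the two forming bonds have come 27% of their way on the mean; in its class, 112 steps computed alike, the median is 25% and eight of ten lie between 19% and 36%: this step lies inside that span. Up to a reaction energy of -65.7 kcal/mol, their median, these steps make up the more downhill half, with saddle points at a median of 25%; the other half at 28%: in this class the bonds have come less far at the saddle points of the more downhill steps; this step is of the less downhill half. Three classes computed alike, in the order of their median reaction energies, each with that median and with the median of how far the bonds have come at its saddle points: this step's own class, 112 steps: -65.7 kcal/mol, 25%; 617 steps of the kind a hetero-Diels-Alder reaction of a diene with a heterodienophile: -15.4 kcal/mol, 43%; 93 steps of the kind an uncatalysed transfer of two hydrogens from an alcohol to a carbonyl group: +5.8 kcal/mol, 51%. A next step of this step's class has 11 points to allow for around the class's median: eight of ten or more of its steps keep within that; less far the more downhill that next step is.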